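Let us put the molecule on the board and begin with what sits where. The reactant is `Fc1ccccc1-[c:13]1[cH:7][cH:6][c:2]([O:4][CH2:9][CH:11]=[CH2:10])[cH:5][cH:8]1`, and the product is `Fc1ccccc1[C:13]1=[CH:7][C@@H:6]([CH2:10][CH:11]=[CH2:9])[C:2](=[O:4])[CH:5]=[CH:8]1`. The central ring of the reactant is a six-membered carbon ring. Going round it we meet C2, C6, C7, C13, C8 and C5. C2 carries the ether oxygen O4, and C13, straight across the ring from C2, carries the fluorophenyl group. C6 and C5 are the two neighbours of C2, and each holds one hydrogen and nothing else. From O4 the chain runs to the methylene carbon C9, on to C11, and through a double bond to the terminal methylene C10. So the allyl group is unsubstituted, and the fluorophenyl group stands on the far side of the ring from the oxygen.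

As drawn, from left to right, this step is a Claisen-type [3,3]-sigmatropic rearrangement of an allyl vinyl or allyl aryl ether, sulfide or amine.

Now we set the two drawings side by side. C6-C10 forms and O4-C9 breaks. C2-O4 rises to a double bond, which makes O4 a carbonyl oxygen. C9-C11 rises to a double bond, and C11-C10 drops to a single bond, so the allyl group is attached through its former far end and C9 is now the terminal methylene. In the ring, C6-C2 and C6-C7 drop to single bonds, while C7-C13 and C8-C5 rise to double bonds. C6 is now a tetrahedral carbon holding a hydrogen and the allyl group. The atoms C6, C2, O4, C9, C11 and C10 make up the ring of the transition state, a chair in the calculation, and C6-C7, C7-C13 and C8-C5 lie outside it.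

What would one expect from these structures alone? The forecaster reasoned that the ring would lose its aromatic stabilization on the way to the product. It expected the barrier to be set largely by that loss and by the cost of reorganizing three pairs of electrons. The forecaster inferred a figure for the barrier from those costs. The forecaster reasoned that an aromatic reactant end and a non-aromatic product end should make the transition state late. The forecaster concluded that O4-C9 would change ahead of C6-C10. It expected one motion through one transition state with no intermediate, and that would mean a path in one stage.

Now for the calculation, and we fix our terms on the board. The level is B3LYP-D3(BJ)/def2-SVP in the gas phase and the energies are given in electronic energy, unless something else is named; a barrier is counted from the minimum at the reactant end of the path. By bond order is meant the Wiberg bond order in the IAO basis, by charge the IAO charge.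

We take the path from the reactant end and keep our eyes on two bonds, the one that forms and the one that breaks. For each we want a length and a bond order. 4% into the stretch of the path in which the bonds change, the electronic energy at B3LYP-D3(BJ)/def2-SVP in the gas phase stands at 13.0 kcal/mol above the minimum at the reactant end of the path; C6-C10 is 2.61 Å long (bond order 0.04), O4-C9 is 1.51 Å long (0.87).

Next we go to the highest point of the path and look at the same two bonds again. 54% into that stretch the energy stands at 33.6 kcal/mol; C6-C10 is 2.21 Å long (bond order 0.36), O4-C9 is 2.15 Å long (0.28).

At 54% of that stretch the path is not yet at its end: the energy there lies 21.0 kcal/mol above the minimum at the product end of the path. Over the whole step the calculation has a reaction energy in electronic energy between the minima at the two ends of the path at B3LYP-D3(BJ)/def2-SVP in the gas phase that comes to 12.6 kcal/mol.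

How high is the barrier, then? The saddle point carries a barrier in electronic energy above the minimum at the reactant end of the path at B3LYP-D3(BJ)/def2-SVP in the gas phase that comes to 33.6 kcal/mol. Beside it we write a barrier in electronic energy above the minimum at the reactant end of the path at ωB97M-V/def2-TZVP//B3LYP-D3(BJ)/def2-SVP in the gas phase that comes to 39.6 kcal/mol. The blind forecast of 33.0 kcal/mol for the barrier in electronic energy above the minimum at the reactant end of the path at B3LYP-D3(BJ)/def2-SVP in the gas phase lies 0.6 kcal/mol under the calculated value and counts as a hit.

Where on the path does the transition state lie? The transition state lies at 54% of the stretch of the path in which the bonds change. The blind forecast that the transition state would be late does not hold: judged by how far the bond changes have come, the transition state is central.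

Do the two bonds on our board change together or one after the other? O4-C9 is half changed at 38% of the stretch of the path in which the bonds change, and C6-C10 is half changed at 63% of that stretch. O4-C9 is further along than C6-C10 at the transition state. The blind forecast that O4-C9 would change before C6-C10 along the path holds: along the path C6-C10 lags behind O4-C9.

And how many stages does the path have? The forecast that the path would run in one stage holds: the path runs in one stage.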